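Follow the step `C[C:2](C)=[N+:9]=[N-:8].COC(=O)C[C:6]#[C:7]C>>COC(=O)C[C:6]1=[C:7](C)[N:8]=[N:9][C:2]1(C)C` along its path, and state where the transition state lies and how high it stands.

As drawn, from left to right, this step is a 1,3-dipolar cycloaddition of a diazo compound to an alkyne.

At the reactant end of the path stand two molecules. The diazo compound `C[C:2](C)=[N+:9]=[N-:8]` carries two methyl groups on C2. C2 is double-bonded to N9, which bears the formal positive charge, and N9 is double-bonded to the terminal atom N8, which bears the formal negative charge. The alkyne `COC(=O)C[C:6]#[C:7]C` holds the triple bond C6-C7. C6 carries a methylene group, and that methylene group carries the ester group. C7 carries a methyl group.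

Setting the two sides of the drawn reaction against each other gives the bonds that must change. Two bonds form, C2-C6 and N8-C7. C2-N9 drops to a single bond, and C6-C7 drops to a double bond. The drawn product `COC(=O)C[C:6]1=[C:7](C)[N:8]=[N:9][C:2]1(C)C` holds a ring of five atoms: C2 is bonded to C6, C6 to C7, C7 to N8, N8 to N9 and N9 to C2. In this ring C2 has four single bonds, to its two methyl groups, to C6 and to N9. C7 keeps its methyl group, and C6 keeps the side chain with the ester group. The product as drawn carries no formal charges.

The path now needs its conventions.

Unless something else is named, barriers are counted from the complex of the two partners and given in electronic energy, in the gas phase, at B3LYP-D3(BJ)/def2-SVP. Charges are IAO charges and bond orders are Wiberg bond orders in the IAO basis.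

The atoms to look at are C2 and C6, and N8 and C7, the pairs that the new bonds join: 26% into the stretch of the path in which the bonds change, the electronic energy at B3LYP-D3(BJ)/def2-SVP in the gas phase stands at 18.8 kcal/mol above the complex of the two partners; C2-C6 is 2.38 Å long (bond order 0.20), N8-C7 is 2.37 Å long (0.19).

Where does the transition state lie? The transition state comes at 31% of the stretch of the path in which the bonds change.

How far have the two forming bonds come at the transition state? The two forming bonds have made 25% of their change in bond order at the transition state, on average: by that measure (under 40% early, over 60% late) it is early; where it lies on the way, in per cent of the stretch, is another measure.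

How high does the path reach? The calculation finds a 19.1 kcal/mol barrier at B3LYP-D3(BJ)/def2-SVP in the gas phase, in electronic energy, above the complex of the two partners. Beside it stands a 20.4 kcal/mol barrier at ωB97M-V/def2-TZVP//B3LYP-D3(BJ)/def2-SVP in the gas phase, in electronic energy, above the complex of the two partners.

The path has a single stage.

Then C2-C6 and N8-C7 are the bonds to read again: 100% into the stretch of the path in which the bonds change, the electronic energy at B3LYP-D3(BJ)/def2-SVP in the gas phase stands at 38.8 kcal/mol below the complex of the two partners; C2-C6 is 1.58 Å long (bond order 0.96), N8-C7 is 1.54 Å long (1.00).

The point at 100% of that stretch is not the path's end: its energy stands 10.2 kcal/mol above the minimum at the product end of the path. The step as a whole comes out with a reaction energy of -49.0 kcal/mol at B3LYP-D3(BJ)/def2-SVP in the gas phase, in electronic energy, between the minima at the two ends of the path.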